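`CC(C)C[C:4]1=[C:5](C)[CH2:2][S@@:9](=O)[O:8][CH2:3]1>>CC(C)C[C:4]([C:5](C)=[CH2:2])=[CH2:3].O=[S:9]=[O:8]`

`COC(=O)[C:4]1=[C:5](C)[CH2:2][S@:9](=O)[O:8][CH2:3]1>>COC(=O)[C:4]([C:5](C)=[CH2:2])=[CH2:3].O=[S:9]=[O:8]`

As drawn, from left to right, either reaction is a retro-hetero-Diels-Alder loss of sulfur dioxide from a sultine to a diene.

Both reactants share one skeleton: a ring of six atoms, running C2, S9, O8, C3, C4, C5 and back to C2. S9 carries a doubly bonded oxygen outside the ring, C2 and C3 are methylene carbons, C4 and C5 are joined by the ring's carbon-carbon double bond, and C5 bears a methyl group. In both reactions the same two bonds break, C2-S9 and C3-O8, and no bond forms between atoms that were apart. C2-C5 rises to a double bond, as does C4-C3, O8-S9 rises to a double bond as well, and C5-C4 drops to a single bond. The products are sulfur dioxide, built from S9 and its two oxygens, and an open-chain diene with the carbon sequence C2, C5, C4, C3, whose two double bonds end at the methylene carbons C2 and C3.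

The one change lies on C4. The isobutyl member carries an isobutyl group there, attached through its methylene carbon; the methoxycarbonyl member carries a methoxycarbonyl group, attached through its carbonyl carbon. No bond between C4 and this group breaks: the group stands directly on a reacting atom, and it stays on C4 in the diene.

Each structure is optimised at B3LYP-D3(BJ)/def2-SVP, and the harmonic frequencies are computed on it at the same level; two barriers that lie 1.0 kcal/mol or less apart count as too close to call; the numbers compared are barriers at B3LYP-D3(BJ)/def2-SVP in the gas phase; both members' barriers are counted from the reactant at its lowest located minimum; the zero-point-corrected energy is the electronic energy plus the zero-point energy of the harmonic vibrations. The members are compared by their exo transition states, and the endo ones are left out.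

For the isobutyl member the barrier in electronic energy is 22.7 kcal/mol, for the methoxycarbonyl member it is 18.9 kcal/mol; the methoxycarbonyl member's is the lower by 3.8 kcal/mol.

In the zero-point-corrected energy one finds a barrier of 20.8 kcal/mol for the isobutyl member and of 17.3 kcal/mol for the methoxycarbonyl member; between the two lies a gap of 3.5 kcal/mol, the methoxycarbonyl member being the lower.

From electronic energy to the zero-point-corrected energy the isobutyl member's barrier moves by -1.9 kcal/mol and the methoxycarbonyl member's by -1.6 kcal/mol; with its sign, as the methoxycarbonyl member's barrier less the isobutyl member's, the gap reads -3.8 kcal/mol and then -3.5 kcal/mol: a move of 0.3 kcal/mol.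

For the 289 pairs counted in this class, which 249 reactions make up, the median size of a barrier's move is 1.7 kcal/mol, that of a gap's move 0.1 kcal/mol; 0.2 kcal/mol or less is the move of eight gaps in ten; among the 148 pairs with a called gap in electronic energy the order is the same in the zero-point-corrected energy for 146, the other way round for none and too close to call for 2; this pair is one of those counted.

As for a further pair of this class, the gap in the zero-point-corrected energy is estimated as the gap in electronic energy, plus or minus 0.2 kcal/mol in eight cases of ten; against a gap's 0.1 kcal/mol, a barrier's own median move is 1.7 kcal/mol: twice as much or more; the 0.2 kcal/mol comes from the spread of the gaps' moves and says nothing of the error of the harmonic treatment.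

The gap of this pair moves by 0.3 kcal/mol, which lies beyond the 0.2 kcal/mol that covers eight cases of ten; and the order stands: the lower barrier is the methoxycarbonyl member's in electronic energy and in the zero-point-corrected energy.

How often such an estimate holds was counted on some computed cases of the class; for further cases it may hold less often.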